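`O=CC[C:1](=O)[O:8][C-:4]=[NH2+:2]`

Student: In this rearrangement the acyl group seems to hop from oxygen to carbon. How does that happen along the path, and how high is the climb?

Tutor: Start with the ring of three atoms in which the bonds change: C1, O8 and C4. In the reactant `O=CC[C:1](=O)[O:8][C-:4]=[NH2+:2]`, the acyl carbon C1 is bonded to O8, and O8 is bonded to C4, the carbon that is drawn with a negative formal charge next to the positively charged N2. C1 and C4 are both neighbours of O8 and have no bond to each other. In the product `O=CC[C:1](=O)[C:4](=[O:8])[NH2:2]`, C1 is attached to C4 directly, and O8 is the oxygen of an amide carbonyl group on C4. So C4-C1 forms and C1-O8 breaks. As drawn, C4-O8 rises to a double bond and C4-N2 drops to a single bond. The rest of the chain, the methylene group and the aldehyde end, is drawn the same on both sides. The whole reaction is `O=CC[C:1](=O)[O:8][C-:4]=[NH2+:2]>>O=CC[C:1](=O)[C:4](=[O:8])[NH2:2]`.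

That leaves several things open. Does the shift pass through an intermediate? Where on the path does the transition state lie? How far has each of the two bonds at C1 come at a given point? And how high is the barrier?

Two conventions come before any number. For the bonds, bond orders are Wiberg bond orders in the IAO basis. For the energies, what follows is electronic energy at B3LYP-D3(BJ)/def2-SVP in the gas phase wherever nothing else is named, with each barrier counted from the minimum at the reactant end of the path.

On the question of an intermediate, the path runs in one stage.

Now walk along it from the reactant end and keep your eye on C1, which sits between its old partner O8 and its new partner C4. 25% into the stretch of the path in which the bonds change, the electronic energy at B3LYP-D3(BJ)/def2-SVP in the gas phase stands at 11.4 kcal/mol above the minimum at the reactant end of the path; C4-C1 is 2.08 Å long (bond order 0.10), C1-O8 is 1.44 Å long (0.83).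

The next thing to look for is the top of the path. In the calculation, the transition state lies at 56% of the stretch of the path in which the bonds change, and judged by how far the bond changes have come, the transition state is central. For the two bonds at C1, C4-C1 reaches half of its change at 54% of the stretch of the path in which the bonds change, and C1-O8 reaches half of its change at 61% of that stretch.

How high is the top? The path itself shows a 20.4 kcal/mol barrier in electronic energy above the minimum at the reactant end of the path at B3LYP-D3(BJ)/def2-SVP in the gas phase. On the same geometries, the second method yields a 21.0 kcal/mol barrier in electronic energy above the minimum at the reactant end of the path at ωB97M-V/def2-TZVP//B3LYP-D3(BJ)/def2-SVP in the gas phase.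

Last, go to the product end and look once again at the two distances from C1 and at the energy there. 98% into the stretch of the path in which the bonds change, the electronic energy at B3LYP-D3(BJ)/def2-SVP in the gas phase stands at 10.5 kcal/mol below the minimum at the reactant end of the path; C4-C1 is 1.57 Å long (bond order 0.88), C1-O8 is 2.05 Å long (0.15).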